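The azomethine imine `CCC(=O)[N-:8][N+:7](C)=[CH2:9]` carries a propanoyl group on the negatively charged N8 and a methyl group on the positively charged N7, and N7 is double-bonded to the methylene carbon C9. In the alkyne `CS[C:2]#[C:5]C`, C2 bears a methylthio group and C5 bears a methyl group, so the two ends of the triple bond differ. The reaction as drawn is `CCC(=O)[N-:8][N+:7](C)=[CH2:9].CS[C:2]#[C:5]C>>CCC(=O)[N:8]1[N:7](C)[CH2:9][C:2](SC)=[C:5]1C`. The drawing joins C9 to the sulfur-bearing C2 and N8 to the methyl-bearing C5. Two bonds form, C9-C2 and N8-C5. C9-N7 drops to a single bond, and C2-C5 goes from triple to double as drawn. The product `CCC(=O)N1C(C)=C(SC)CN1C` holds a five-membered ring.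

The step drawn here, read from left to right, is a 1,3-dipolar cycloaddition of an azomethine imine to an alkyne.

How high is the climb to the saddle point of this step? How far does that number move from one kind of energy to the next, and from one level to another? Barriers are counted from the separated molecules; unless something else is named they are given in electronic energy, in the gas phase, at ωB97M-V/def2-TZVP//B3LYP-D3(BJ)/def2-SVP. On this footing the calculation finds a barrier of 11.8 kcal/mol above the separated molecules, in electronic energy at ωB97M-V/def2-TZVP//B3LYP-D3(BJ)/def2-SVP in the gas phase.

Zero-point energy is the next kind, and with it the step shows a barrier of 12.9 kcal/mol above the separated molecules, in electronic energy with zero-point energy at ωB97M-V/def2-TZVP//B3LYP-D3(BJ)/def2-SVP in the gas phase. In enthalpy the same saddle point has a barrier of 12.4 kcal/mol above the separated molecules, in enthalpy at ωB97M-V/def2-TZVP//B3LYP-D3(BJ)/def2-SVP in the gas phase. Free energy brings a barrier of 26.7 kcal/mol above the separated molecules, in free energy (harmonic, 1 atm) at ωB97M-V/def2-TZVP//B3LYP-D3(BJ)/def2-SVP in the gas phase. The corresponding shift at the geometry's own level can be stated directly: at B3LYP-D3(BJ)/def2-SVP in the gas phase, free energy (harmonic, 1 atm) in place of electronic energy raises the barrier, counted from the separated molecules, by 14.9 kcal/mol. The low modes are the next thing to vary, and their treatment yields a barrier of 27.0 kcal/mol above the separated molecules, in free energy (low modes after Grimme, 1 atm) at ωB97M-V/def2-TZVP//B3LYP-D3(BJ)/def2-SVP in the gas phase.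

The standard state of a free energy for dissolved species is the fixed reference concentration at which each species is taken to stand. With that reference the harmonic treatment yields a barrier of 24.8 kcal/mol above the separated molecules, in free energy (harmonic, 1 M) at ωB97M-V/def2-TZVP//B3LYP-D3(BJ)/def2-SVP in the gas phase. With the low modes treated as well, the result is a barrier of 25.1 kcal/mol above the separated molecules, in free energy (low modes after Grimme, 1 M) at ωB97M-V/def2-TZVP//B3LYP-D3(BJ)/def2-SVP in the gas phase.

What happens when the geometries stay and the level varies? For the electronic energy, one set of structures, the saddle point and the minima on both sides as optimised at B3LYP-D3(BJ)/def2-SVP, gives a barrier in electronic energy above the separated molecules in the gas phase of 6.9 kcal/mol at B3LYP-D3(BJ)/def2-SVP, 13.0 kcal/mol at M06-2X/def2-TZVP, 6.2 kcal/mol at PBE0-D3(BJ)/def2-SVP, 9.0 kcal/mol at PBE0-D3(BJ)/def2-TZVP and 11.8 kcal/mol at ωB97M-V/def2-TZVP. Set against the geometry's own level, going from B3LYP-D3(BJ)/def2-SVP to PBE0-D3(BJ)/def2-SVP//B3LYP-D3(BJ)/def2-SVP, in electronic energy in the gas phase, moves the barrier, counted from the separated molecules, by 0.7 kcal/mol, which counts as about the same. A second comparison runs on the same structures: going from B3LYP-D3(BJ)/def2-SVP to PBE0-D3(BJ)/def2-TZVP//B3LYP-D3(BJ)/def2-SVP, in electronic energy in the gas phase, raises the barrier, counted from the separated molecules, by 2.1 kcal/mol. In a third comparison, going from B3LYP-D3(BJ)/def2-SVP to M06-2X/def2-TZVP//B3LYP-D3(BJ)/def2-SVP, in electronic energy in the gas phase, raises the barrier, counted from the separated molecules, by 6.1 kcal/mol.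

The step shows a reaction energy of -53.8 kcal/mol between the minima at the two ends of the path, in electronic energy at B3LYP-D3(BJ)/def2-SVP in the gas phase. It also has a reaction energy of -55.0 kcal/mol between the minima at the two ends of the path, in electronic energy at ωB97M-V/def2-TZVP//B3LYP-D3(BJ)/def2-SVP in the gas phase.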